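How far apart do the barriers of this step lie when the level of theory changes?

Look at the bonds that have to change in `CCOC[C:5]#[CH:4].C1CO[BH:1]O1>>CCOC[C:5](=[CH2:4])[B:1]1OCCO1`: C5-B1 forms, C4-H1 forms and B1-H1 breaks. Boron starts in a five-membered ring with two oxygen atoms, and it carries H1. C4 is the terminal carbon of the alkyne, and C5 bears the ethoxymethyl chain. C5-C4 is drawn triple on the left and double on the right. In the product, B1 is bonded to C5 and the former H1 to C4, which is now a methylene end, while the five-membered ring is still there. The step drawn here, read from left to right, is a hydroboration of an alkyne by a free monomeric borane, boron and hydrogen adding to one side over four centres.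

The calculation located the saddle point and the minima on both sides at B3LYP-D3(BJ)/def2-SVP, in the gas phase. Every other level here is a single point on those same geometries. What does each of those levels do to the barrier? Which way does each shift point, and by how much? And what height does the barrier have at each level?

Energies are given in electronic energy at B3LYP-D3(BJ)/def2-SVP in the gas phase and a barrier is counted from the separated molecules, unless something else is named.

Take a new basis set alone as the first change, with the same functional: with B3LYP-D3(BJ)/def2-SVP as the reference, B3LYP-D3(BJ)/6-31G(d)//B3LYP-D3(BJ)/def2-SVP gives a barrier, counted from the separated molecules, that is 2.0 kcal/mol higher, in electronic energy in the gas phase. Now functional and basis set both differ: with B3LYP-D3(BJ)/def2-SVP as the reference, M06-2X/def2-TZVP//B3LYP-D3(BJ)/def2-SVP gives a barrier, counted from the separated molecules, that is 3.7 kcal/mol higher, in electronic energy in the gas phase. Then the basis set stays as it was at the reference and the functional differs: with B3LYP-D3(BJ)/def2-SVP as the reference, PBE0-D3(BJ)/def2-SVP//B3LYP-D3(BJ)/def2-SVP gives a barrier, counted from the separated molecules, that is 6.7 kcal/mol lower, in electronic energy in the gas phase.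

Now the heights, level by level, in the same sequence. The starting number is a 30.5 kcal/mol barrier in electronic energy above the separated molecules at B3LYP-D3(BJ)/def2-SVP in the gas phase. For the new basis set the calculation has a 32.5 kcal/mol barrier in electronic energy above the separated molecules at B3LYP-D3(BJ)/6-31G(d)//B3LYP-D3(BJ)/def2-SVP in the gas phase. With functional and basis set both changed, the saddle point has a 34.2 kcal/mol barrier in electronic energy above the separated molecules at M06-2X/def2-TZVP//B3LYP-D3(BJ)/def2-SVP in the gas phase. For the new functional on the original basis set there is a 23.8 kcal/mol barrier in electronic energy above the separated molecules at PBE0-D3(BJ)/def2-SVP//B3LYP-D3(BJ)/def2-SVP in the gas phase.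

What lies between the two sides of the drawn equation, at the same four levels? The reference has a reaction energy of -53.7 kcal/mol in electronic energy between the separate, relaxed molecules of the two sides at B3LYP-D3(BJ)/def2-SVP in the gas phase. The new basis set brings a reaction energy of -53.7 kcal/mol in electronic energy between the separate, relaxed molecules of the two sides at B3LYP-D3(BJ)/6-31G(d)//B3LYP-D3(BJ)/def2-SVP in the gas phase. Next in the sequence stands a reaction energy of -48.0 kcal/mol in electronic energy between the separate, relaxed molecules of the two sides at M06-2X/def2-TZVP//B3LYP-D3(BJ)/def2-SVP in the gas phase. The final single point comes with a reaction energy of -58.3 kcal/mol in electronic energy between the separate, relaxed molecules of the two sides at PBE0-D3(BJ)/def2-SVP//B3LYP-D3(BJ)/def2-SVP in the gas phase.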